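Take the bonds that have to be made and broken in `N#Cc1ccc(/[C:8]([CH:2]=[CH2:1])=[CH:3]/[CH:7]=[C:5]=O)cc1>>N#Cc1ccc([C:8]2=[CH:2][CH2:1][C:5](=O)[CH:7]=[CH:3]2)cc1`. Which new bond do you need? Only one: C5-C1 forms, between the ketene carbon C5 and the methylene end C1. And what breaks? Nothing breaks outright, and every other change on the way is a shift of double bonds.

So walk along the chain as drawn. C1 is double-bonded to C2, C2 is joined to C8, C8 is double-bonded to C3, C3 is joined to C7, and C7 is double-bonded to C5, which also carries the oxygen. That gives you six carbons in a row with three carbon-carbon double bonds in alternation, and the one at C5 belongs to the ketene. C8 also bears the aryl ring. The cyano group stands para to C8 on that ring and takes no part in the bonds that change.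

Can the two ends of the chain meet? As drawn, C2 and C7 stand cis across the C3-C8 double bond, so the chain can curl round and bring C1 to C5.

What happens to the double bonds once the ends are joined? C2-C1 drops to a single bond, C3-C8 drops to a single bond, and C5-C7 drops to a single bond. C8-C2 rises to a double bond, and so does C7-C3. C5 keeps its oxygen, now as a ketone carbonyl, and C1 is a methylene group between C2 and C5 in the product. Now count the atoms: C1, C2, C8, C3, C7 and C5 make a six-membered ring with a ketone and two carbon-carbon double bonds. All of this happens in a single step, so you have one saddle point between the open chain and the ring product. How high is it?

Energies are electronic, at B3LYP-D3(BJ)/def2-SVP; the barrier is counted from the minimum at the reactant end of the path; each number in a solvent rests on single points at the gas-phase geometries and is set against the gas phase; 0.5 kcal/mol or less counts as about the same. For this step the calculation finds a barrier of 6.9 kcal/mol in the gas phase. With the conductor-like model, acetonitrile lowers the barrier by 0.5 kcal/mol; toluene lowers it by 0.3 kcal/mol: both count as about the same as in the gas phase. With SMD, acetonitrile lowers the barrier by 0.8 kcal/mol; toluene lowers it by 0.5 kcal/mol: the second counts as about the same as in the gas phase. For each solvent the two continuum models, the conductor-like one and SMD, give barriers within 0.5 kcal/mol of each other. The charges are IAO charges. The labelled atoms are the six chain carbons C1, C2, C3, C5, C7 and C8, and at them C5-C1 forms, C7-C3 and C8-C2 rise to double bonds, and C5-C7, C3-C8 and C2-C1 drop to single bonds. At the transition state the labelled atoms bear 0.14 e less charge, signs aside, than at the reactant end of the path. In every 100 steps computed alike whose labelled atoms bear over 0.10 e less charge, signs aside, at the transition state, acetonitrile in the conductor-like model lowers the barrier in 31, raises it in 34 and leaves it about the same in 35: this step belongs to the 35 with about the same barrier; in SMD acetonitrile lowers this step's barrier.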